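Start with the drawing of the tert-butyl member, `CC(C)(C)[C:8]1=[CH:5][CH:4]=[CH:6][C@H:2]1[SiH3:7]>>CC(C)(C)[C@:8]1([SiH3:7])[CH:5]=[CH:4][CH:6]=[CH:2]1`. The ring in this drawing has five carbons. C2 carries the silyl group and one hydrogen, and its neighbour C8 carries the tert-butyl group. The methoxy member, `CO[C:8]1=[CH:5][CH:4]=[CH:6][C@@H:2]1[SiH3:7]>>CO[C@@:8]1([SiH3:7])[CH:5]=[CH:4][CH:6]=[CH:2]1`, is drawn the same way, with a methoxy group on C8 in place of tert-butyl.

The silyl group moves across one ring bond: Si7-C2 breaks and Si7-C8 forms. The double bonds shift around the ring as well: C8-C5 drops to a single bond, C4-C6 drops to a single bond, C2-C6 rises to a double bond and C5-C4 rises to a double bond. The group that differs stands on C8, an atom that gains a bond, and C2 is next door. As a chemist planning this swap, I have a few plain questions. How high is the barrier with each group? What happens to the forming bond at C8, and to the breaking bond at C2? Where does each step end?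

The setting, unless another is named: electronic energy, ωB97M-V/def2-TZVP//B3LYP-D3(BJ)/def2-SVP, the gas phase, with a barrier measured from the reactant at its lowest located minimum. On the barrier, going from the methoxy member to the tert-butyl member lowers the barrier in electronic energy above the reactant at its lowest located minimum at ωB97M-V/def2-TZVP//B3LYP-D3(BJ)/def2-SVP in the gas phase by 6.8 kcal/mol, from 19.3 kcal/mol to 12.5 kcal/mol.

The group stands on C8. The bond to look at next is Si7-C8, the one forming at that carbon. In the optimised structures, Si7-C8 at the transition state of the tert-butyl member, 2.18 Å, is longer than that bond at the transition state of the methoxy member, 2.13 Å. Now for the breaking bond on the neighbouring carbon. Here Si7-C2 at the transition state of the tert-butyl member, 2.14 Å, is shorter than that bond at the transition state of the methoxy member, 2.24 Å. Each member can also be read on its own. In the tert-butyl structure, Si7-C2 at the transition state of the tert-butyl member, 2.14 Å, is shorter than Si7-C8, 2.18 Å. In the methoxy structure, Si7-C2 at the transition state of the methoxy member, 2.24 Å, is longer than Si7-C8, 2.13 Å.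

What sits on the carbon that carries the group? The bond orders are of Wiberg's kind, in the IAO basis and the charges are IAO charges, at B3LYP-D3(BJ)/def2-SVP. On that carbon, the charge on C8 at the transition state of the methoxy member, 0.09 e, is more positive than that at the transition state of the tert-butyl member, -0.09 e. Turning to the other two reacting atoms, the two members are about the same in the charge on Si7 and the charge on C2, all at the transition state.

Where does each structure stand along its path? The transition state of the tert-butyl member is central, and the transition state of the methoxy member is late.

Each step ends at a ring with both groups on C8: `CC(C)(C)C1([SiH3])C=CC=C1` for tert-butyl and `COC1([SiH3])C=CC=C1` for methoxy. As for those end points, the reaction energy in electronic energy between the reactant and the product, each at its lowest located minimum at ωB97M-V/def2-TZVP//B3LYP-D3(BJ)/def2-SVP in the gas phase for the methoxy member, 14.1 kcal/mol, is higher than that for the tert-butyl member, 2.5 kcal/mol.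

For a second look at the two barriers, the barrier in electronic energy above the reactant at its lowest located minimum at B3LYP-D3(BJ)/def2-SVP in the gas phase for the methoxy member, 20.9 kcal/mol, is higher than that for the tert-butyl member, 14.3 kcal/mol.

And the Si7-C2 distance at the transition state, does it go along with the barrier here?

In this pair the lower barrier in electronic energy above the reactant at its lowest located minimum at ωB97M-V/def2-TZVP//B3LYP-D3(BJ)/def2-SVP in the gas phase goes with the shorter Si7-C2 distance at the transition state.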